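`C[n:2]1[n:6][n:5][c:1](CC2OCCO2)[n:3]1`

A methyl group sits on N2 and a methylene group on C1 in the reaction `C[n:2]1[n:6][n:5][c:1](CC2OCCO2)[n:3]1>>C[N-:2][N+:3]#[C:1]CC1OCCO1.[N:6]#[N:5]`. The step drawn here, read from left to right, is a loss of dinitrogen from a 2,5-disubstituted tetrazole to a nitrile imine. The reactant's ring has five members, four nitrogen atoms and one carbon atom, linked in the sequence C1, N3, N2, N6, N5 and back to C1. N2 has N3 and N6 as its ring neighbours, and C1 stands between N3 and N5. N3, N5 and N6 carry no substituent. The methylene carbon on C1 leads to a second five-membered ring, a dioxolane with two oxygen atoms and three carbon atoms; the attachment is at the ring carbon that stands between the two oxygen atoms. This dioxolane ring and the methyl group are drawn unchanged on both sides of the arrow. Two ring bonds break in this step: C1-N5 and N2-N6. N5 and N6, adjacent in the ring, are thereby separated from the other three ring atoms, and the tetrazole ring is open. The pair leaves as dinitrogen, `[N:6]#[N:5]`, with a triple bond between N6 and N5. The remaining fragment is the nitrile imine `C[N-:2][N+:3]#[C:1]CC1OCCO1`, a chain in which C1 bears the methylene group and a triple bond to N3; N3 carries a positive formal charge, and N2, bearing the methyl group and a negative formal charge, closes the chain. On geometries from B3LYP-D3(BJ)/def2-SVP throughout: electronic energies in the gas phase, with barriers from the reactant at its lowest located minimum. 42.7 kcal/mol at B3LYP-D3(BJ)/def2-SVP, 39.4 kcal/mol at B3LYP-D3(BJ)/def2-TZVP: this step's barrier moves by -3.3 kcal/mol between the two. Eight of ten of the 125 steps of its class computed alike show a move between -3.8 kcal/mol and -3.2 kcal/mol, with a median of -3.5 kcal/mol: this step lies inside that span. In eight of ten or more of these steps the class's median, added to the barrier at B3LYP-D3(BJ)/def2-SVP, gave the barrier at B3LYP-D3(BJ)/def2-TZVP to within 0.3 kcal/mol: on a next step of the class computed alike allow for that much. Held against this step: the sum, 39.2 kcal/mol, lies 0.2 kcal/mol from the barrier at B3LYP-D3(BJ)/def2-TZVP, 39.4 kcal/mol: inside the allowance.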